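Notes to self. The forecaster could see the two structures, the bonds that change, the level, the medium and what was asked; it could see no number of the calculation.

The reaction as drawn: `c1(cc(Cl)ccc1)Oc1c([CH:4]=[O:5])c(nn1-c1ccccc1)C.[C:1](=O)([OH:8])[C@H]1[N:9](CCC1)[C:7]1=[CH:11]CCCC1>>c1(cccc(Oc2c(c(C)nn2-c2ccccc2)[C@H:4]([C@@H:11]2/[C:7](=[N+:9]3/CCC[C@H]3[C:1]([O-:8])=O)CCCC2)[OH:5])c1)Cl`

In kind, the step is an addition of a proline enamine to an aldehyde.

Reading the drawing: the substrate carries a formyl group on a pyrazole ring, with C4 as its carbon and O5 as its oxygen. In the cyclohexanone proline enamine, N9 sits in the five-membered proline ring and is bonded to C7 of the six-membered carbon ring. C7 carries a double bond to C11. The acid group on the proline ring holds C1, O8 and H8. In the product, C4-C11 and O5-H8 are new bonds and H8-O8 is lost. C7-C11 turns into a single bond, N9-C7 rises to a double bond, and C4-O5 drops to a single bond. The product has a formal plus on N9 and a formal minus on O8.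

From these structures the forecaster pictured one cyclic transition state, with C11 attacking C4 and the acid proton moving to O5. It reasoned that separated charge would be costly here. It reasoned that the proton must go along with carbon-carbon bond formation to neutralise the negative charge growing on O5. The forecaster expected H8-O8 to be clearly stretched at the transition state, with the proton short of full delivery. It judged the ion-pair product to be high in energy, and it expected a late transition state. It expected the forming C4-C11 bond to be fairly advanced for that reason.

For the barrier, the forecaster thought the heteroaryl aldehyde would be a weaker electrophile than simple aromatic aldehydes. It reasoned that the pyrazole and the neighbouring aryloxy oxygen would donate into the formyl group. It expected this to raise the barrier. It expected the acid activation and the organised arrangement of the two partners to keep the barrier in check.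

Now the calculation.

Behind the energies and geometries stands OrbMol v2, a neural network potential.

The measure is gas-phase free energy (298 K and 1 atm, low modes treated after Grimme), from the complex of the two partners, if nothing else is said.

For the step as a whole, the calculation yields a 4.2 kcal/mol reaction energy, from the first minimum to the last. The climb itself comes out as a barrier of 19.8 kcal/mol. The blind guess of 15.0 kcal/mol for the barrier lay 4.8 kcal/mol too low. The barrier belongs to one starting conformer.

Next, the bonds. GFN2-xTB provided the bond orders, of Wiberg's kind. The enamine unit shows a bond order of 1.34 for C7-C11 in the transition structure and a bond order of 1.37 for N9-C7. The aldehyde carbon-oxygen bond comes to a bond order of 1.39 for C4-O5, and the acid group has a bond order of 1.25 for O8-C1.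

Now the new carbon-carbon bond, with C4-C11 measuring 1.58 Å at the end of the path. The forming bond shows a bond order of 0.41 for C4-C11 in the transition state and C4-C11 measuring 2.03 Å at the transition state. The forecast of 1.95 Å for C4-C11 proved 0.08 Å too short.

The proton's new partner gives O5-H8 measuring 1.34 Å in the transition structure and a bond order of 0.28 for O5-H8, with O5-H8 at 0.99 Å at the path's end. Its old partner, O8, holds it with an H8-O8 distance of 0.98 Å at the reactant end of the path. The acid side shows a bond order of 0.54 for H8-O8 in the transition structure and H8-O8 measuring 1.10 Å at the saddle point. The forecast of 1.20 Å for H8-O8 proved 0.10 Å too long. The potential aims to copy ωB97M-V in def2-TZVPD. The energy of the saddle point was lowered by three tenths of a kcal/mol, to agree with DFT on like steps.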